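Start with the drawing of the starting material: `C[Se@@:7](=[O:4])[C:2](C)(Cc1ccco1)[CH3:8]`. Selenium, Se7, carries a methyl group, the doubly bonded oxygen O4 and the carbon C2. C2 has no hydrogen of its own. It bears Se7, two methyl groups and a methylene group, and that methylene group carries a furan ring. The furan ring is a five-membered ring with one oxygen. In this numbering C8 is one of the methyl carbons and H8 one of its hydrogens. The same molecule is numbered for the second path as `C[Se@@:7](=[O:4])[C:2](C)(C)[CH2:6]c1ccco1`, where C6 is the methylene carbon and H6 one of its hydrogens. The hydrogens on the carbons next to C2 come in two kinds, methyl and methylene, and that is the fork.

The methyl hydrogen path is drawn as `C[Se@@:7](=[O:4])[C:2](C)(Cc1ccco1)[CH3:8]>>C[Se:7][OH:4].C[C:2](Cc1ccco1)=[CH2:8]`. H8-O4 forms, H8-C8 breaks and C2-Se7 breaks, while C8-C2 rises to a double bond. The products are `C[Se]O` and the alkene `C=C(C)Cc1ccco1`. In that alkene the double bond is terminal, and a methylene group still stands between it and the furan ring. In the selenium product the oxygen is singly bonded and carries the moved hydrogen.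

The methylene hydrogen path is drawn as `C[Se@@:7](=[O:4])[C:2](C)(C)[CH2:6]c1ccco1>>C[Se:7][OH:4].C[C:2](C)=[CH:6]c1ccco1`. Here H6-O4 forms, H6-C6 breaks and C2-Se7 breaks, while C6-C2 rises to a double bond. The selenium product has the same structure, `C[Se:7][OH:4]`, and the alkene is `CC(C)=Cc1ccco1`. This alkene has two methyl groups on one end of the double bond and the furan ring directly on the other. Each path moves one hydrogen from carbon to O4 and cuts the same bond to selenium. The paths differ in the carbon that gives up the hydrogen and in the alkene left behind.

The forecaster reasoned that the carbon giving up its hydrogen should take on some negative charge and some double-bond character. It reasoned that the furan ring on C6 would spread that charge and offer conjugation with the forming double bond. The forecaster expected a cost from the furan ring lying near the methylselenium group. It judged that this cost would be smaller than the gain from conjugation. The forecaster judged that the methylene hydrogen path would have the lower barrier, and it guessed a size for the gap.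

What follows is electronic energy at ωB97M-V/def2-TZVP on geometries from B3LYP-D3(BJ)/def2-SVP in the gas phase, with each barrier counted from the reactant at its lowest located minimum, wherever nothing else is named. The blind forecast that the methylene hydrogen path would have the lower barrier holds: the barrier in electronic energy above the reactant at its lowest located minimum at ωB97M-V/def2-TZVP//B3LYP-D3(BJ)/def2-SVP in the gas phase on the methylene hydrogen path, 23.3 kcal/mol, is lower than that on the methyl hydrogen path, 26.7 kcal/mol. As for the size of the difference, the blind forecast of 2.0 kcal/mol for the gap by which the methylene hydrogen path would lie below the other, both barriers taken in electronic energy above the reactant at its lowest located minimum at ωB97M-V/def2-TZVP//B3LYP-D3(BJ)/def2-SVP in the gas phase, came out 1.4 kcal/mol too small, which counts as a hit.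

At the fork, the methylene hydrogen path is favoured over the methyl hydrogen path, of the paths computed; the barrier in electronic energy above the reactant at its lowest located minimum at ωB97M-V/def2-TZVP//B3LYP-D3(BJ)/def2-SVP in the gas phase of the methyl hydrogen path lies 3.4 kcal/mol above that of the methylene hydrogen path. The products deserve a look as well: the reaction energy in electronic energy between the separate, relaxed molecules of the two sides at ωB97M-V/def2-TZVP//B3LYP-D3(BJ)/def2-SVP in the gas phase on the methyl hydrogen path, 3.2 kcal/mol, is higher than that on the methylene hydrogen path, 0.3 kcal/mol.

What do the transition states look like? For the bonds and atoms that come next, by bond order is meant the Wiberg bond order in the IAO basis, by charge the IAO charge, at B3LYP-D3(BJ)/def2-SVP. The transition state is central in both paths. Take the methyl hydrogen path: H8-O4 has made 45% of its change in bond order at the transition state of the methyl hydrogen path, H8-C8 has made 45% of its change in bond order and C2-Se7 has made 49% of its change in bond order. At the transition state of the methyl hydrogen path, H8-O4, H8-C8 and C2-Se7 are about equally far along. Turn to the methylene hydrogen path: H6-O4 has made 44% of its change in bond order at the transition state of the methylene hydrogen path, H6-C6 has made 46% of its change in bond order and C2-Se7 has made 41% of its change in bond order. At the transition state of the methylene hydrogen path, H6-C6 and H6-O4 are about equally far along. C2-Se7 breaks on both paths, and that bond can be set directly side by side: the share of its change in bond order that C2-Se7 has made at the transition state of the methylene hydrogen path, 41%, is smaller than that at the transition state of the methyl hydrogen path, 49%.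

Then the atoms. For the hydrogen on the move, the methyl hydrogen path has a charge of 0.23 e on H8 at the transition state of the methyl hydrogen path, and the methylene hydrogen path has a charge of 0.23 e on H6 at the transition state of the methylene hydrogen path. For the carbon giving up that hydrogen, the methyl hydrogen path has a charge of -0.44 e on C8 at the transition state of the methyl hydrogen path, and the methylene hydrogen path has a charge of -0.31 e on C6 at the transition state of the methylene hydrogen path. At selenium, the charge on Se7 at the transition state of the methylene hydrogen path, 0.71 e, is more positive than that at the transition state of the methyl hydrogen path, 0.68 e. Elsewhere among the reacting atoms, the two paths are about the same in the charge on C2 and the charge on O4, all at the transition state.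

Last comes another pair of barriers: the barrier in electronic energy above the reactant at its lowest located minimum at B3LYP-D3(BJ)/def2-SVP in the gas phase on the methylene hydrogen path, 15.0 kcal/mol, is lower than that on the methyl hydrogen path, 18.7 kcal/mol.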